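`O=[N+]([O-])c1cccc([C:5]#[N+:2][O-:1])c1.N#C[C:9]#[C:4]C#N`

Note to self, this step. C5 bears an aryl ring with a nitro group in the meta position, and C5 is triple-bonded to N2, which carries O1. N2 has the positive formal charge and O1 the negative one. C9 and C4 are the two ends of the alkyne, and each carries a cyano group.

As drawn: `O=[N+]([O-])c1cccc([C:5]#[N+:2][O-:1])c1.N#C[C:9]#[C:4]C#N>>N#C[c:9]1[c:5](-c2cccc([N+](=O)[O-])c2)[n:2][o:1][c:4]1C#N`

As drawn, from left to right, this step is a 1,3-dipolar cycloaddition of a nitrile oxide to an alkyne.

Two bonds form: C5-C9 and O1-C4. The product ring has five members, with the aryl group on C5 and a cyano group on each of C9 and C4.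

The forecaster reasoned that the two cyano groups would lower the empty pi orbital of the alkyne. It thought the alkyne should be an exceptionally willing partner for the filled orbital of the nitrile oxide. The forecaster judged that the meta nitro group would work against that pairing only weakly. The forecaster concluded that the climb should be easy. For the overall energy, one would expect the trade of two pi bonds for two sigma bonds to run strongly downhill. The forecaster thought that the new aromatic ring would add to that exchange.

Convention for these notes: unless something else is named, barriers are counted from the separated molecules and given in electronic energy, in the gas phase, at ωB97M-V/def2-TZVP//B3LYP-D3(BJ)/def2-SVP.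

The calculation finds a barrier of 11.1 kcal/mol at ωB97M-V/def2-TZVP//B3LYP-D3(BJ)/def2-SVP in the gas phase, in electronic energy, above the separated molecules. The blind forecast of 10.0 kcal/mol for the barrier in electronic energy above the separated molecules at ωB97M-V/def2-TZVP//B3LYP-D3(BJ)/def2-SVP in the gas phase lies 1.1 kcal/mol under the calculated value and counts as a hit.

Now the kinds of energy, beginning from that bare electronic value. Zero-point energy is the vibrational energy a molecule keeps even at the bottom of its potential curve. With that term in, the saddle point has a barrier of 11.4 kcal/mol at ωB97M-V/def2-TZVP//B3LYP-D3(BJ)/def2-SVP in the gas phase, in electronic energy with zero-point energy, above the separated molecules. Enthalpy comes next, with a barrier of 11.0 kcal/mol at ωB97M-V/def2-TZVP//B3LYP-D3(BJ)/def2-SVP in the gas phase, in enthalpy, above the separated molecules. The barrier, counted from the separated molecules, moves by 0.1 kcal/mol when enthalpy takes the place of electronic energy at B3LYP-D3(BJ)/def2-SVP in the gas phase: the two values count as about the same.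

Free energy in its harmonic form brings a barrier of 22.3 kcal/mol at ωB97M-V/def2-TZVP//B3LYP-D3(BJ)/def2-SVP in the gas phase, in free energy (harmonic, 1 atm), above the separated molecules. The barrier, counted from the separated molecules, rises by 11.2 kcal/mol when free energy (harmonic, 1 atm) takes the place of electronic energy at B3LYP-D3(BJ)/def2-SVP in the gas phase. Treating the low modes after Grimme gives a barrier of 23.2 kcal/mol at ωB97M-V/def2-TZVP//B3LYP-D3(BJ)/def2-SVP in the gas phase, in free energy (low modes after Grimme, 1 atm), above the separated molecules. Moving the standard state, the harmonic form has a barrier of 20.4 kcal/mol at ωB97M-V/def2-TZVP//B3LYP-D3(BJ)/def2-SVP in the gas phase, in free energy (harmonic, 1 M), above the separated molecules, and the Grimme form has a barrier of 21.4 kcal/mol at ωB97M-V/def2-TZVP//B3LYP-D3(BJ)/def2-SVP in the gas phase, in free energy (low modes after Grimme, 1 M), above the separated molecules.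

Now the zero. So far every climb has been counted from the separated molecules. The two partners also form a complex at the reactant end of the path, and from that minimum the calculation has a barrier of 15.6 kcal/mol at ωB97M-V/def2-TZVP//B3LYP-D3(BJ)/def2-SVP in the gas phase, in electronic energy, above the complex of the two partners. Counted from the complex of the two partners the barrier in electronic energy at B3LYP-D3(BJ)/def2-SVP in the gas phase is 6.1 kcal/mol higher than counted from the separated molecules. The depth of the complex is no sharp number here: in a double-zeta basis close partners borrow each other's basis functions, and that lowers both the complex and the transition state by a few kcal/mol against the separated molecules. The same complex in harmonic free energy has a barrier of 18.3 kcal/mol at ωB97M-V/def2-TZVP//B3LYP-D3(BJ)/def2-SVP in the gas phase, in free energy (harmonic, 1 atm), above the complex of the two partners.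

Now where the step leads. The path closes with a reaction energy of -77.6 kcal/mol at ωB97M-V/def2-TZVP//B3LYP-D3(BJ)/def2-SVP in the gas phase, in electronic energy, between the minima at the two ends of the path. The same two minima show a reaction energy of -67.4 kcal/mol at B3LYP-D3(BJ)/def2-SVP in the gas phase, in electronic energy, between the minima at the two ends of the path. Last comes a reaction energy of -82.4 kcal/mol at ωB97M-V/def2-TZVP//B3LYP-D3(BJ)/def2-SVP in the gas phase, in electronic energy, between the separate, relaxed molecules of the two sides. The blind forecast of -62.0 kcal/mol for the reaction energy in electronic energy between the separate, relaxed molecules of the two sides at ωB97M-V/def2-TZVP//B3LYP-D3(BJ)/def2-SVP in the gas phase lies 20.4 kcal/mol over the calculated value.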